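`[BH3-:5][NH3+:7].C[C:2](C)=[N:8]c1ccncc1`

Reading the drawing first: both imines have two methyl groups on C2, and the group that varies sits on N8, an atom that gains a bond. The 4-pyridyl imine `C[C:2](C)=[N:8]c1ccncc1` has its ring directly on N8. The (methoxycarbonyl)methyl imine `COC(=O)C[N:8]=[C:2](C)C` has a methylene between N8 and the ester group. The partner is the same in both, `[BH3-][NH3+]`. As drawn for the 4-pyridyl member: `[BH3-:5][NH3+:7].C[C:2](C)=[N:8]c1ccncc1>>[BH2:5][NH2:7].C[CH:2](C)[NH:8]c1ccncc1`. H5-C2 and H7-N8 form, B5-H5 and H7-N7 break, and C2-N8 drops to a single bond.

The forecaster thought the delivery of H5 to C2 would be the demanding event. It reasoned that negative charge would gather on N8 and spread through the 4-pyridyl ring onto the ring nitrogen. That ring should also make C2 a keener target for H5. The ester group was thought to pull on N8 only weakly through the methylene. The forecaster concluded that the 4-pyridyl member would have the lower barrier, and it guessed a definite gap between the two.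

Before any energy: barriers are counted from the separated molecules; unless something else is named they are given in electronic energy, in the gas phase, at ωB97M-V/def2-TZVP//B3LYP-D3(BJ)/def2-SVP. The ordering of the pair: the blind forecast that the 4-pyridyl member would have the lower barrier does not hold: the barrier in electronic energy above the separated molecules at ωB97M-V/def2-TZVP//B3LYP-D3(BJ)/def2-SVP in the gas phase for the 4-pyridyl member, 14.5 kcal/mol, is higher than that for the (methoxycarbonyl)methyl member, 10.8 kcal/mol. The blind forecast of 2.5 kcal/mol for the gap by which the 4-pyridyl member would lie below the other, both barriers taken in electronic energy above the separated molecules at ωB97M-V/def2-TZVP//B3LYP-D3(BJ)/def2-SVP in the gas phase, came out 6.2 kcal/mol too large. For the pair, the barrier in electronic energy above the separated molecules at ωB97M-V/def2-TZVP//B3LYP-D3(BJ)/def2-SVP in the gas phase of the 4-pyridyl member lies 3.7 kcal/mol above that of the (methoxycarbonyl)methyl member.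

Now each transition state, bond by bond. For reading them, the charges are IAO charges and the bond orders are of Wiberg's kind, in the IAO basis, at B3LYP-D3(BJ)/def2-SVP. The change stands on N8, and H7-N8 is the bond to ask about next. It shares H7 with H7-N7. On the proton side, H7-N8 and H7-N7 are about equally far along at the transition state of the 4-pyridyl member. Turning to the other member, at the transition state of the (methoxycarbonyl)methyl member, H7-N7 and H7-N8 are about equally far along. Then H5, moving between B5 and C2. At the transition state of the 4-pyridyl member, B5-H5 and H5-C2 are about equally far along, and at the transition state of the (methoxycarbonyl)methyl member, B5-H5 and H5-C2 are about equally far along. Across the two hydrogens, at the transition state of the 4-pyridyl member, H7-N8 and H5-C2 are about equally far along.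

For how evenly the bonds change, the calculation has a synchronicity of 0.98 at the transition state of the 4-pyridyl member and a synchronicity of 0.93 at the transition state of the (methoxycarbonyl)methyl member. Across the reacting atoms and bonds, the two members are about the same in the mean share of their change in bond order that the four forming and breaking bonds have made, the charge on H7, the charge on N7, the charge on B5, the charge on H5, the charge on C2 and the charge on N8, all at the transition state. As for the place on the path, the transition state is early in both members. Where the step ends: the reaction energy in electronic energy between the separate, relaxed molecules of the two sides at ωB97M-V/def2-TZVP//B3LYP-D3(BJ)/def2-SVP in the gas phase for the 4-pyridyl member, -29.9 kcal/mol, is lower than that for the (methoxycarbonyl)methyl member, -28.7 kcal/mol. Last, the two barriers again: the barrier in electronic energy above the separated molecules at B3LYP-D3(BJ)/def2-SVP in the gas phase for the 4-pyridyl member, 6.1 kcal/mol, is higher than that for the (methoxycarbonyl)methyl member, 1.7 kcal/mol.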